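A: Start with the drawing, `C[CH2:2][CH:7](O)[NH:6][N:9]=O`. C7 carries a hydroxyl group, one hydrogen, the ethyl group through C2, and the nitrogen N6. N6 bears a hydrogen and is tied to N9, the nitrogen of the nitroso group.

B: And the products?

A: `[H]/[N:6]=[CH:7]/O` and `C[CH2:2][N:9]=O`. The ethyl group ends up on the nitroso nitrogen. So C7-C2 breaks, N6-N9 breaks, and C2-N9 forms. C7-N6 is drawn single in the reactant and rises to a double bond in the product.

B: C2, C7, N6 and N9 make a ring of four atoms at the transition state. What would one expect from that?

A: The forecaster reasoned that a saturated alkyl group shifting across such a ring should get scant help from orbital overlap. It reasoned that the hydroxyl group on C7 could feed the growing double bond, and that the nitroso nitrogen should take up the migrating carbon while its weak link to N6 gives way. The forecaster thought the primary ethyl group would bring scant stabilisation of its own. From this it expected a barrier under that of a bare alkyl shift.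

B: And the sequence?

A: The forecaster expected the two old bonds to stretch at the outset, both being helped by the hydroxyl and nitroso groups. It reasoned that the new bond would close only once C2 had swung across the ring. It therefore pictured a central transition state, and it expected two stages through one saddle: fragmentation, then capture of the ethyl group.

B: Conventions, then the path.

A: For what comes next, energies are given in electronic energy at B3LYP-D3(BJ)/def2-SVP in the gas phase, unless something else is named, and a barrier is counted from the minimum at the reactant end of the path. Also, by bond order is meant the Wiberg bond order in the IAO basis, by charge the IAO charge.

B: Pick a point on the way up and look at the two old bonds and the gap from C2 to N9.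

A: The calculation gives that 25% into the stretch of the path in which the bonds change, the electronic energy at B3LYP-D3(BJ)/def2-SVP in the gas phase stands at 47.2 kcal/mol above the minimum at the reactant end of the path; C2-N9 is 2.33 Å long (bond order 0.06), C7-C2 is 1.80 Å long (0.86), N6-N9 is 1.60 Å long (0.90).

B: Do the two breaking bonds go as a pair?

A: By the calculation, along the path N6-N9 and C7-C2 change together.

B: And the ethyl group's departure set against its arrival?

A: On the sequence: the blind forecast that C7-C2 would change before C2-N9 along the path has the numbers leaning its way: the bond orders put C7-C2 slightly ahead, though not by enough on every measure for a firm call.

B: Where does the top lie?

A: On its position: the forecast that the transition state would be central holds: judged by how far the bond changes have come, the transition state is central.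

B: How high is it?

A: The calculation gives a barrier of 71.4 kcal/mol in electronic energy above the minimum at the reactant end of the path at B3LYP-D3(BJ)/def2-SVP in the gas phase. On the same geometries it gives a barrier of 78.4 kcal/mol in electronic energy above the minimum at the reactant end of the path at ωB97M-V/def2-TZVP//B3LYP-D3(BJ)/def2-SVP in the gas phase.

B: Against the estimate?

A: On the height: the blind forecast of 47.0 kcal/mol for the barrier in electronic energy above the minimum at the reactant end of the path at B3LYP-D3(BJ)/def2-SVP in the gas phase came out 24.4 kcal/mol too low.

B: Now the far side. Look at the same three distances where the changes end.

A: There the calculation gives that 99% into the stretch of the path in which the bonds change, the electronic energy at B3LYP-D3(BJ)/def2-SVP in the gas phase stands at 32.6 kcal/mol above the minimum at the reactant end of the path; C2-N9 is 1.64 Å long (bond order 0.89), C7-C2 is 2.79 Å long (0.01), N6-N9 is 2.39 Å long (0.06).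

B: That leaves the question of how many stages the path has.

A: On the shape of the path: the blind forecast that the path would run in two stages does not hold: the path has a single stage.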